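One group separates these two reactions: the alkyne carries a chloro group in one member and a trimethylsilyl group in the other. The chloro member is drawn as `Cl[C:6]([CH:2]=[C:10]=[O:7])=[O:5].Cl[C:9]#[CH:1]>>Cl[c:6]1[cH:2][c:10](=[O:7])[cH:1][c:9](Cl)[o:5]1`, and the trimethylsilyl member as `Cl[C:6]([CH:2]=[C:10]=[O:7])=[O:5].C[Si](C)(C)[C:9]#[CH:1]>>C[Si](C)(C)[c:9]1[o:5][c:6](Cl)[cH:2][c:10](=[O:7])[cH:1]1`. Both members share the other partner, `[O:7]=[C:10]=[CH:2][C:6](=[O:5])Cl`. In each drawing two bonds form, O5-C9 and C10-C1. The varied group stands on C9, an atom that gains a bond in the reaction. C1, the neighbouring alkyne carbon, carries hydrogen and gains the other new bond, so the group sits on one reacting atom and next to another.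

A sceptic wants three things settled before saying anything about this group. Does the exchange alter the barrier, and by how much? Does it alter the balance between the two new bonds at the transition state? Does it alter where the step ends?

The barrier comes first. Unless something else is named, an energy here is an electronic energy at ωB97M-V/def2-TZVP on geometries from B3LYP-D3(BJ)/def2-SVP in the gas phase, and a barrier is counted from the separated molecules. For this pair, going from the trimethylsilyl member to the chloro member raises the barrier in electronic energy above the separated molecules at ωB97M-V/def2-TZVP//B3LYP-D3(BJ)/def2-SVP in the gas phase by 3.6 kcal/mol, from 20.4 kcal/mol to 24.0 kcal/mol.

A barrier gives one number and leaves the structure of the saddle point open, so each transition state has to be examined in turn. Bond orders are Wiberg bond orders in the IAO basis, at B3LYP-D3(BJ)/def2-SVP. The group stands on C9. The bond to ask about next is O5-C9. In each member, how does it compare with C10-C1? At the transition state of the trimethylsilyl member, O5-C9 is less advanced than C10-C1, and at the transition state of the chloro member, O5-C9 is less advanced than C10-C1.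

That settles the order inside each member, and the comparison between members still has to be made. How do the shares of change compare from one member to the other? The two members are about the same in the mean share of their change in bond order that the two forming bonds have made, the share of its change in bond order that O5-C9 has made and the share of its change in bond order that C10-C1 has made, all at the transition state.

Where on the path does each saddle point stand? The transition state is early in both members.

How evenly do the two bonds change? The trimethylsilyl member shows a synchronicity of 0.33 at the transition state of the trimethylsilyl member, and the chloro member shows a synchronicity of 0.28 at the transition state of the chloro member.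

Where does each step end, once the ring has closed? The reaction energy in electronic energy between the separate, relaxed molecules of the two sides at ωB97M-V/def2-TZVP//B3LYP-D3(BJ)/def2-SVP in the gas phase for the chloro member, -51.1 kcal/mol, is lower than that for the trimethylsilyl member, -39.3 kcal/mol.

A careful reader also asks to see the two barriers at the level that supplied the geometries: the barrier in electronic energy above the separated molecules at B3LYP-D3(BJ)/def2-SVP in the gas phase for the trimethylsilyl member, 11.7 kcal/mol, is lower than that for the chloro member, 16.2 kcal/mol.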